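`COCC(COC)=[S:2].C[C:1](=[O:5])[O:6][OH:3]`

Let us start with what is drawn. S2 is doubly bonded to a carbon, and that carbon carries two methylene groups, each with a methoxy group on it. In the other molecule O3 carries H3 and is joined to O6, and O6 is bonded to C1, which also bears a methyl group and the carbonyl oxygen O5. We write the step out on the board: `COCC(COC)=[S:2].C[C:1](=[O:5])[O:6][OH:3]>>COCC(COC)=[S:2]=[O:3].C[C:1]([OH:5])=[O:6]`. As drawn, from left to right, this step is an oxidation of a thiocarbonyl compound at sulfur to a sulfine (a thiocarbonyl oxide) by a peracid. Reading the two sides against each other, we see that S2-O3 and H3-O5 form, and that O3-H3 and O3-O6 break. C1-O5 drops to a single bond and O6-C1 rises to a double bond.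

What would someone expect with only these structures in hand? The forecaster reasoned that the soft, polarizable sulfur would reach easily for O3. The forecaster reasoned that the oxygen-oxygen bond of the peracid is weak and that a strong sulfur-oxygen bond would replace it. The forecaster expected this trade to ease the barrier. Such an exothermic trade should also bring the transition state early. The forecaster pictured a path in two stages. Sulfur attack with oxygen-oxygen cleavage should come first, and the proton relay should then run downhill. H3 should shift only once O3 had lost O6. Within that relay O3-H3 should change before H3-O5.

Now we turn to the calculation. Unless something else is named, an energy here is an electronic energy at B3LYP-D3(BJ)/def2-SVP in the gas phase, and a barrier is counted from the complex of the two partners. By bond order is meant the Wiberg bond order in the IAO basis, by charge the IAO charge.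

Where does the transition state lie? The transition state comes at 38% of the stretch of the path in which the bonds change. The blind forecast that the transition state would be early holds: judged by how far the bond changes have come at the transition state, 25% on average (under 40% early, over 60% late), the transition state is early; the per cent of the stretch says where it lies on the way, which is another measure. The atom to watch is O3, which stands in S2-O3, O3-H3 and O3-O6. At 38% of the stretch of the path in which the bonds change the electronic energy at B3LYP-D3(BJ)/def2-SVP in the gas phase is 12.1 kcal/mol above the complex of the two partners, with S2-O3 at 2.19 Å (bond order 0.44), H3-O5 at 1.69 Å (0.13), O3-H3 at 1.00 Å (0.72), O3-O6 at 1.82 Å (0.52).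

How high is the climb? The calculation gives a barrier of 20.8 kcal/mol in electronic energy above the complex of the two partners at ωB97M-V/def2-TZVP//B3LYP-D3(BJ)/def2-SVP in the gas phase. On the path we are following we find a barrier of 12.1 kcal/mol in electronic energy above the complex of the two partners at B3LYP-D3(BJ)/def2-SVP in the gas phase. The blind forecast of 11.0 kcal/mol for the barrier in electronic energy above the complex of the two partners at B3LYP-D3(BJ)/def2-SVP in the gas phase lies 1.1 kcal/mol under the calculated value and counts as a hit.

Do the bonds change together or one after the other? Along the path O3-H3 lags behind O3-O6, and along the path S2-O3 changes before H3-O5. We put the two bonds of H3 side by side: H3-O5 reaches half of its change at 88% of the stretch of the path in which the bonds change, and O3-H3 reaches half of its change at 89% of that stretch. On the sequence of these two, the blind forecast that O3-H3 would change before H3-O5 along the path does not hold: along the path H3-O5 and O3-H3 change together. As for the shape of the path as a whole, the forecast that the path would run in two stages does not hold: the path has a single stage.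

Then we watch H3 and its two partners, O3 and O5. At 99% of the stretch of the path in which the bonds change the electronic energy at B3LYP-D3(BJ)/def2-SVP in the gas phase is 21.2 kcal/mol below the complex of the two partners, with S2-O3 at 1.67 Å (bond order 1.09), H3-O5 at 1.07 Å (0.64), O3-H3 at 1.51 Å (0.21), O3-O6 at 2.31 Å (0.03). At 99% of that stretch the path is not yet at its end: the energy there lies 28.7 kcal/mol above the minimum at the product end of the path. The step carries a -49.9 kcal/mol reaction energy in electronic energy between the minima at the two ends of the path at B3LYP-D3(BJ)/def2-SVP in the gas phase. Oxidised sulfur needs a larger basis than def2-SVP. This step's reaction energy is better taken from ωB97M-V/def2-TZVP, which on the same geometries gives -57.8 kcal/mol.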